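In `C[CH:8]=[N+:7]=[N-:2].CC[CH:1]=[S:4]>>CC[C@H:1]1[N:2]=[N:7][C@@H:8](C)[S:4]1`, which bonds have to be made and which have to go?

As drawn, from left to right, this step is a 1,3-dipolar cycloaddition of a diazo compound to a thiocarbonyl group.

Two bonds have to be made: C8-S4 and N2-C1. No drawn bond is lost outright. C8-N7 drops to a single bond, and S4-C1 drops to a single bond.

On the left, `C[CH:8]=[N+:7]=[N-:2]` is the diazo compound. Its C8 carries a methyl group and one hydrogen and is joined to N7, the central nitrogen with the formal plus charge, while N2 is the end nitrogen with the formal minus charge. The thiocarbonyl compound `CC[CH:1]=[S:4]` has an ethyl group and one hydrogen on C1, which is double-bonded to S4.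

On the right, `CC[C@H:1]1[N:2]=[N:7][C@@H:8](C)[S:4]1` is one molecule with a five-membered ring of C1, N2, N7, C8 and S4, and it has no formal charges. C1 and C8 are both drawn as stereocentres, each with a defined configuration.

Reaction energies are differences between the separate, relaxed molecules of the two sides; one set of geometries, optimised at B3LYP-D3(BJ)/def2-SVP, serves both levels; the energies are electronic, in the gas phase.

From B3LYP-D3(BJ)/def2-SVP to B3LYP-D3(BJ)/def2-TZVP this step's reaction energy goes from -36.7 kcal/mol to -33.7 kcal/mol, a shift of +3.0 kcal/mol.

In this class, with 71 steps counted, the median shift is +3.5 kcal/mol, with eight of ten between +2.7 kcal/mol and +4.6 kcal/mol; this step, one of those counted, lies inside that span.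

For a further step of this class, add 3.5 kcal/mol to the value at B3LYP-D3(BJ)/def2-SVP, and the result estimates its reaction energy at B3LYP-D3(BJ)/def2-TZVP, usually to within 1.1 kcal/mol, that span's farthest reach from its median; the margin tells how well the one level can stand in for the other in this class, not how accurate either is.

On this step: -36.7 kcal/mol plus 3.5 kcal/mol gives -33.2 kcal/mol; the calculation at B3LYP-D3(BJ)/def2-TZVP has -33.7 kcal/mol, 0.5 kcal/mol away, inside the margin.

How often such an estimate holds was counted on some computed cases of the class; for further cases it may hold less often.

On the same geometries the more reliable ωB97M-V/def2-TZVP gives this step a reaction energy of -41.9 kcal/mol.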